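In the reactant `C[C:7](C)([C:3]#N)[CH2:1][NH:6]N`, C7 is a quaternary carbon that bears two methyl groups, the cyano group through C3, and the methylene carbon C1. C1 in turn is bonded to N6, the inner nitrogen of a hydrazine unit whose terminal amino group sits next to the reacting centre. The products are the alkene `[CH2:1]=[C:7](C)C` and the cyanohydrazine `N#[C:3][NH:6]N`. Setting the two sides next to each other shows what has to change. N6-C3 forms, C7-C3 breaks and C1-N6 breaks, while C7-C1 rises to a double bond. The four atoms C7, C1, N6 and C3 make up a ring of four at the transition state, so the cyano group changes its partner from carbon to nitrogen within one step.

What would one expect from the structures alone? The forecaster pictured the lone pair of N6 attacking an electrophilic C3 while C3 lets go of C7. It reasoned that the two methyl groups on C7 would stabilise the developing double bond and, mistakenly, any partial negative charge on C7; alkyl groups are donors and usually destabilise such a charge. On that mistaken premise, the forecaster thought that a tertiary carbon could carry the departing charge comfortably, so the old bond to the cyano carbon should be long at the saddle point. The new bond to nitrogen was expected to be a little shorter than the breaking one, since the forecaster judged that the bond it becomes is itself short. By share of bond-order change, the forecaster expected C7-C3 to be somewhat further along than N6-C3. On the barrier, the forecaster argued that a ring of four atoms would give poor orbital overlap and that the barrier should be high. It thought that the terminal amino group would make N6 somewhat more nucleophilic, and that this would take a little off the height.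

The geometry of the saddle point comes first. The calculation gives 1.52 Å for N6-C3 and 1.71 Å for C7-C3 and 2.10 Å for C1-N6 at the transition state. On the forming bond: the forecast of 1.90 Å for N6-C3 came out 0.38 Å too long. On the breaking bond to the cyano carbon: the forecast of 2.10 Å for C7-C3 came out 0.39 Å too long.

Lengths of different kinds of bond are awkward to set against each other, and bond orders serve for that purpose; bond orders are Wiberg bond orders in the IAO basis and charges are IAO charges, at B3LYP-D3(BJ)/def2-SVP on the data set's geometries. The calculation gives an N6-C3 bond order of 0.83 at the transition state and a C7-C3 bond order of 0.64. On how much of its change each has made: N6-C3 has made 70% of its change in bond order, and C7-C3 has made 37% of its change in bond order. On these two bonds: the blind forecast that C7-C3 would be further along than N6-C3 at the transition state does not hold: at the transition state, N6-C3 is further along than C7-C3. The other breaking bond shows a C1-N6 bond order of 0.42 at the transition state, and C1-N6 has made 59% of its change in bond order. Between the two breaking bonds, at the transition state, C7-C3 is less advanced than C1-N6. The bond that becomes the alkene shows a C7-C1 bond order of 1.21 at the transition state. How polar is the ring of four? The calculation gives a charge of 0.13 e on C3 and a charge of -0.02 e on C7. As to where the saddle point stands between the two sides, on average the three forming and breaking bonds stand at 55% of their change in bond order, and this is a central transition state.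

Only now do the energies come in, and for them the level is B3LYP-D3/TZVP in the gas phase and the energies are given in electronic energy, unless something else is named; a barrier is counted from the reactant as the data set optimised it on its own. The RGD1 data set gives the energies, at B3LYP-D3/TZVP; ours, on the set's geometries, are the bond orders and charges, at B3LYP-D3(BJ)/def2-SVP; the set assigned the saddle point to this reaction with a trained classifier, and it reports no path followed from it at a DFT level. The calculation gives a barrier of 73.1 kcal/mol in electronic energy at B3LYP-D3/TZVP in the gas phase (above the reactant as the data set optimised it on its own). On the height: the blind forecast of 50.0 kcal/mol for the barrier in electronic energy at B3LYP-D3/TZVP in the gas phase (above the reactant as the data set optimised it on its own) came out 23.1 kcal/mol too low. Between the two sides the calculation gives a 22.6 kcal/mol reaction energy in electronic energy at B3LYP-D3/TZVP in the gas phase (between the molecules of the two sides, each as the data set optimised it on its own). For the back reaction, in which alkene and cyanohydrazine combine, it gives a reverse barrier of 50.5 kcal/mol in electronic energy at B3LYP-D3/TZVP in the gas phase (above the separate products, each as the data set optimised it on its own).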